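Bonds to make and break in `C[C:7]1([C-:4]=[NH2+:6])C(=O)N[CH2:1]1>>C[C:7]1=[C:4]([NH2:6])[CH2:1]NC1=O`: C1-C4 has to form and C1-C7 has to break. What changes in this step is this: a carbon-carbon bond forms, a carbon-carbon bond breaks, a carbon-carbon single bond becomes a double bond and a carbon-nitrogen double bond becomes a single bond; the class of this step holds steps that start from one molecule, taken from a public data set and computed anew, that share one pattern of such changes with it. The class takes in which changing bonds share an atom and leaves out all else in a structure; in size the members go up to 10 non-hydrogen atoms.

The reactant is a four-membered lactam. Its ring runs from the carbonyl carbon through C7 and C1 to the nitrogen, which carries one hydrogen. C7 is a quaternary centre: it bears a methyl group, the carbonyl carbon, C1 and C4. C1 is a methylene carbon, bonded to C7 and the ring nitrogen. C4 is a substituent on C7 and has no hydrogen; it is bonded to C7 and N6 and nothing else, and it is drawn with a formal negative charge. N6 carries two hydrogens and the formal positive charge, and it has a double bond to C4 as drawn. In this step C1 leaves C7 for C4, taking the ring nitrogen with it. C4-N6 drops to a single bond and C4-C7 rises to a double bond. At the saddle point C1, C4 and C7 form a three-membered ring, and N6 lies outside that ring. The product is a five-membered lactam with no formal charges. C4 now bears an amino group and C1, and the new double bond lies inside the ring.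

Electronic energies in the gas phase, barriers from the minimum at the reactant end of the path; both levels on geometries from B3LYP-D3(BJ)/def2-SVP. The barrier of this step: 29.5 kcal/mol at M06-2X/def2-TZVP; 30.3 kcal/mol at ωB97M-V/def2-TZVP; the move, +0.8 kcal/mol. In its class, 137 steps computed alike, the same change comes to +2.1 kcal/mol in the median and to between +1.2 kcal/mol and +2.8 kcal/mol in eight of ten: this step lies under the lower end of that span. For a next step of this class computed alike, add the class's median to its barrier at M06-2X/def2-TZVP and allow 0.9 kcal/mol either way for the barrier at ωB97M-V/def2-TZVP: the sum lay that near in eight of ten or more of the steps counted. If nothing is added, this step's barrier at M06-2X/def2-TZVP is 0.8 kcal/mol off the one at ωB97M-V/def2-TZVP; with the median added the sum reads 31.6 kcal/mol and misses by 1.3 kcal/mol: outside the allowance; on this step the median added makes the miss larger, not smaller. The 137 steps counted include this step.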